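`CC(C)[N:9]1[CH2:7][CH2:6][C:5]1=O`

An isopropyl group sits on N9, a carbonyl oxygen on C5, and two hydrogens each on the methylene carbons C6 and C7. The step as drawn is `CC(C)[N:9]1[CH2:7][CH2:6][C:5]1=O>>CC(C)[N:9]=[C:5]=O.[CH2:7]=[CH2:6]`. The step drawn here, read from left to right, is a [2+2] cycloreversion of a beta-lactam to an alkene and an isocyanate.

Which ring goes in? The reactant `CC(C)[N:9]1[CH2:7][CH2:6][C:5]1=O` is a four-membered ring of N9, C5, C6 and C7, with the carbonyl carbon C5 bonded to N9 as an amide.

Which bonds are lost? C6-C5 breaks and C7-N9 breaks, two opposite bonds of the ring, and the one molecule parts into two.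

What is new in the products? C6-C7 rises to a double bond in the alkene `C=C`. N9-C5 rises to a double bond in the isocyanate `CC(C)[N:9]=[C:5]=O`, where C5 now bears two double bonds, one to N9 and one to its oxygen.

The geometries come from B3LYP-D3(BJ)/def2-SVP; the barriers, electronic energies in the gas phase, count from the reactant at its lowest located minimum.

At B3LYP/def2-SVP this step's barrier is 58.6 kcal/mol, at B3LYP-D3(BJ)/def2-SVP 58.4 kcal/mol: a move by -0.2 kcal/mol. Its class, 43 steps computed alike, has a median of 0.0 kcal/mol for that change, with eight of ten from -0.4 kcal/mol to +0.3 kcal/mol: this step lies inside that span. In the median the class hardly moves, by 0.0 kcal/mol: what matters is the allowance; what carries over to a next step computed alike is the barrier at B3LYP/def2-SVP plus the class's median, with an allowance of 0.4 kcal/mol, as an estimate of the barrier at B3LYP-D3(BJ)/def2-SVP: in the class itself that held for eight of ten or more of the steps. This step's own barriers, 58.6 kcal/mol at B3LYP/def2-SVP and 58.4 kcal/mol at B3LYP-D3(BJ)/def2-SVP, differ by 0.2 kcal/mol; with the median added the sum reads 58.6 kcal/mol and misses by 0.2 kcal/mol: within the allowance. This step is itself among the 43 steps counted.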